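`O=C[C@@:3]1(C(F)(F)F)[CH2:2][C:9](=O)[O:4]1`

The bonds to reckon with are C2-C9 and C3-O4, in the reaction as drawn: `O=C[C@@:3]1(C(F)(F)F)[CH2:2][C:9](=O)[O:4]1>>O=C[C:3](C(F)(F)F)=[CH2:2].O=[C:9]=[O:4]`. As drawn, from left to right, this step is a loss of carbon dioxide from a beta-lactone ([2+2] cycloreversion to an alkene). The left side is one molecule, `O=C[C@@:3]1(C(F)(F)F)[CH2:2][C:9](=O)[O:4]1`: a four-membered ring of three carbons and one oxygen, closed by an ester link. The right side has two molecules. `[CH2:2]=[C:3](C=O)C(F)(F)F` is an aldehyde with a terminal alkene, and `O=[C:9]=[O:4]` is carbon dioxide. In the ring, O4 is the ester oxygen and C9 is the ester carbonyl carbon, with its second oxygen outside the ring. C2 is a methylene carbon. C3 is the quaternary ring carbon, drawn as a stereocentre, and it carries a trifluoromethyl group and a formyl group. C2-C9 breaks, which parts the methylene carbon from the carbonyl carbon. C3-O4 breaks, which parts the quaternary carbon from the ester oxygen. No two atoms that were unbonded on the left are joined on the right. The four ring atoms split into two pairs, each pair already bonded in the ring. C2-C3 rises to a double bond, the alkene of the product, with C2 as its methylene end. O4-C9 rises to a double bond, which leaves C9 with two double bonds to oxygen. On the right, C3 is an alkene carbon and has no stereo mark in the drawing. Everything here is at B3LYP-D3(BJ)/def2-SVP in the gas phase, the geometries and harmonic frequencies too; throughout this class one molecule becomes two; both reaction energies are taken between the separate, relaxed molecules of the two sides, the reactant side's energy being taken off the product side's; each species counts as an ideal gas at 1 atm, 298.15 K. This step has an electronic reaction energy of -15.1 kcal/mol; in free energy it stands at -27.8 kcal/mol: a correction of -12.7 kcal/mol. The entropy term alone comes to -11.4 kcal/mol: two molecules move and turn freely where one did, and what was vibration is now free motion; beside the entropy term stands -1.3 kcal/mol of zero-point energy and thermal enthalpy. Whatever the class, over 8,144 computed steps in which one molecule becomes two, the largest with 24 non-hydrogen atoms, the middle one of the corrections is -15.1 kcal/mol; four in five stay between -17.1 kcal/mol and -13.3 kcal/mol; for a step whose class is not counted, that gives: electronic reaction energy less 15.1 kcal/mol, margin 2.0 kcal/mol. That margin comes from the steps counted, most of which lose a small molecule, and does not hold for every class: many steps that split a molecule take off about 18 kcal/mol. Among 172 counted steps of this class the median correction is -13.4 kcal/mol; -14.3 kcal/mol to -13.1 kcal/mol holds four in five; the step told here stands over that range. The finer rule puts the reaction energy in free energy of a further step of the class at its electronic reaction energy less 13.4 kcal/mol, margin 0.9 kcal/mol (how far that range reaches from its median); neither margin says how accurate a reaction energy is at this level: each measures the spread of the correction. This step by the coarser rule: -30.2 kcal/mol, against -27.8 kcal/mol from the calculation, a gap of 2.4 kcal/mol, outside that rule's margin of 2.0 kcal/mol. The class's rule, worked likewise: -15.1 kcal/mol less 13.4 kcal/mol gives -28.5 kcal/mol, 0.7 kcal/mol from the computed -27.8 kcal/mol, inside the class's margin of 0.9 kcal/mol; here the class's rule comes nearer; since the class's margin is the longer side of the class's range, a step beyond the end nearer the median can still lie inside that margin.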